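Study notes, one step. The forecaster had the structures, the bonds that change, the level and the medium in front of it, and it had no number from the calculation. Everything it offered had to come from reading the drawing.

The drawing: `C[C:8]1=[CH:5][C:9](=O)[C@H:6]1c1ccco1>>C/[C:8]([CH:5]=[C:9]=O)=[CH:6]\c1ccco1`.

As drawn, from left to right, this step is an electrocyclic ring opening of a cyclobutenone to a vinylketene.

Going through it atom by atom: the reactant has a four-membered ring made of C8, C5, C9 and C6. C9 carries the carbonyl oxygen. C6 is the saturated ring carbon, and it bears one hydrogen and the furyl group. C8 bears the methyl group, and C8 and C5 share the ring double bond. In the product the ring is gone. C9-C6 breaks, and it is the one bond lost outright. C9-C5 rises to a double bond, so C9 ends up as the central carbon of a ketene, still joined to its oxygen. C8-C6 rises to a double bond, and C5-C8 drops to a single bond. The furyl group stays on C6, and the methyl group stays on C8.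

Three things to ask from here: how high is the barrier, how long is C9-C6 at the transition state, and what does that transition state look like?

The forecaster expected C6 to take on partial radical and partial positive character during the stretching of C9-C6. It reasoned that the furyl group on C6 would delocalize that charge and spin. It reasoned that this should bring the barrier down from that of a parent cyclobutenone. The forecaster judged the height by subtracting a share for the furyl group from the parent value. The forecaster pictured C9-C6 stretched at the transition state with the ring partly twisted. The forecaster argued that the reorganization of the electrons should run ahead of the severing of that bond. It concluded from this that the transition state would be central.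

Now to the calculation. The level is ωB97M-V/def2-TZVP//B3LYP-D3(BJ)/def2-SVP in the gas phase and the energies are given in electronic energy, unless something else is named; a barrier is counted from the minimum at the reactant end of the path. The saddle point that the calculation locates has a single imaginary frequency of 511i cm-1, and the path has a single stage.

For the height of that saddle point the calculation has a barrier in electronic energy above the minimum at the reactant end of the path at ωB97M-V/def2-TZVP//B3LYP-D3(BJ)/def2-SVP in the gas phase that comes to 24.1 kcal/mol. The blind forecast of 24.0 kcal/mol for the barrier in electronic energy above the minimum at the reactant end of the path at ωB97M-V/def2-TZVP//B3LYP-D3(BJ)/def2-SVP in the gas phase came out 0.1 kcal/mol too low, which counts as a hit. The overall balance of the step is a 0.2 kcal/mol reaction energy in electronic energy between the minima at the two ends of the path at ωB97M-V/def2-TZVP//B3LYP-D3(BJ)/def2-SVP in the gas phase.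

On to the bond that breaks. The optimised structures have C9-C6 at 1.59 Å at the reactant end of the path and C9-C6 at 2.12 Å at the transition state. The forecast of 2.10 Å for C9-C6 came out 0.02 Å too short, which counts as a hit.

Bond orders are next, and by bond order is meant the Wiberg bond order in the IAO basis, by charge the IAO charge, at B3LYP-D3(BJ)/def2-SVP. Looking at the breaking bond, the saddle point has a bond order of 0.40 for C9-C6 at the transition state, and C9-C6 has covered 57% of the way to its product bond order. The remaining three changing bonds show a bond order of 1.32 for C9-C5, a bond order of 1.23 for C8-C6 and a bond order of 1.44 for C5-C8. By these bond orders, the guess that the reorganization of the electrons would run ahead of the severing of C9-C6 does not hold. The blind forecast that the transition state would be central holds: the saddle point is central.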